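In `CO[C:3]1=[CH:10][CH2:12][CH2:7][CH:5]=[C:4]1C.[CH2:8]=[CH2:9]>>CO[c:3]1[cH:10][cH:12][cH:7][cH:5][c:4]1C.[CH3:8][CH3:9]`, four bonds to hydrogen change: H12-C8 and H7-C9 form, while H12-C12 and C7-H7 break. As drawn, from left to right, this step is a transfer of two hydrogens from a dihydroarene to an alkene, drawn as one step. The six-membered ring of `CO[C:3]1=[CH:10][CH2:12][CH2:7][CH:5]=[C:4]1C` holds double bonds at C3-C10 and C5-C4. C3 carries the methoxy group and C4 the methyl group, and neither substituent is touched. Both departing hydrogens sit on neighbouring ring carbons, C12 and C7, and C12-C7 gains double-bond character. Both hydrogens end on the carbons of `[CH2:8]=[CH2:9]`, where C8-C9 drops to a single bond. How high is the saddle point between these two ends, and from which starting point is that height counted? What becomes of the number when the geometries stay and the energy method changes?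

Here the level is ωB97M-V/def2-TZVP//B3LYP-D3(BJ)/def2-SVP in the gas phase, energies are told in electronic energy and a barrier is measured from the separated molecules, save where something else is named. For this saddle point the calculation gives a 35.3 kcal/mol barrier in electronic energy above the separated molecules at ωB97M-V/def2-TZVP//B3LYP-D3(BJ)/def2-SVP in the gas phase. A second starting point lies on the path itself: the two partners first sit as a complex, the minimum at the reactant end. From that minimum the same saddle point carries a 38.6 kcal/mol barrier in electronic energy above the complex of the two partners at ωB97M-V/def2-TZVP//B3LYP-D3(BJ)/def2-SVP in the gas phase. How far apart do the two zeros lie on the level used for the geometries? Counted from the complex of the two partners the barrier in electronic energy at B3LYP-D3(BJ)/def2-SVP in the gas phase is 4.7 kcal/mol higher than counted from the separated molecules. The depth of the complex is no sharp number here: in a double-zeta basis close partners borrow each other's basis functions, and that lowers both the complex and the transition state by a few kcal/mol against the separated molecules.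

Now the geometries are held and the energy method is exchanged. On the geometries optimised at B3LYP-D3(BJ)/def2-SVP, the saddle point's and those of the minima on both sides, the barrier in electronic energy above the separated molecules in the gas phase comes to 24.0 kcal/mol at B3LYP-D3(BJ)/def2-SVP, 28.6 kcal/mol at ωB97X-D/def2-SVP, 32.2 kcal/mol at ωB97X-D/def2-TZVP and 35.3 kcal/mol at ωB97M-V/def2-TZVP. Two of these values can also be read as steps away from the starting method. In electronic energy in the gas phase, the change from B3LYP-D3(BJ)/def2-SVP to ωB97X-D/def2-SVP//B3LYP-D3(BJ)/def2-SVP raises the barrier, counted from the separated molecules, by 4.6 kcal/mol. Likewise, in electronic energy in the gas phase, the change from B3LYP-D3(BJ)/def2-SVP to ωB97X-D/def2-TZVP//B3LYP-D3(BJ)/def2-SVP raises the barrier, counted from the separated molecules, by 8.2 kcal/mol.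

Where does the step lead? The ring of the reactant ends as the benzene ring of `COc1ccccc1C`, and the alkene ends as `CC`. The step has a -39.1 kcal/mol reaction energy in electronic energy between the minima at the two ends of the path at ωB97M-V/def2-TZVP//B3LYP-D3(BJ)/def2-SVP in the gas phase. The same path has a -42.2 kcal/mol reaction energy in electronic energy between the minima at the two ends of the path at B3LYP-D3(BJ)/def2-SVP in the gas phase.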